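In `CS(=O)(=O)[C:3]([CH:2]=[CH2:6])=[CH2:1].CCOC[CH:5]=[O:4]>>CCOC[C@@H:5]1[CH2:6][CH:2]=[C:3](S(C)(=O)=O)[CH2:1][O:4]1`, two new bonds have to be made, C6-C5 and C1-O4, and a six-membered ring closes through them. The drawing shows no bond broken outright, yet the bonding shifts along the chain: C5-O4 drops to a single bond, C3-C1 drops to a single bond, C6-C2 drops to a single bond, and C2-C3 rises to a double bond. The methylsulfonyl group stays on C3 and the ethoxymethyl group stays on C5.

The step drawn here, read from left to right, is a hetero-Diels-Alder reaction of a diene with a heterodienophile.

How high is the barrier of this step, and which number deserves that name? One saddle point carries several figures: what does each kind of energy give in its turn? And how far do the figures move when the same structures are taken to other levels?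

The setting, unless another is named: electronic energy, ωB97M-V/def2-TZVP//B3LYP-D3(BJ)/def2-SVP, the gas phase, with a barrier measured from the separated molecules. The transition state computed for this step is the exo one; the endo one lies lower in energy. In the calculation the step faces a barrier of 21.2 kcal/mol at ωB97M-V/def2-TZVP//B3LYP-D3(BJ)/def2-SVP in the gas phase, in electronic energy, above the separated molecules. Zero-point energy is the next term, and with it the step shows a barrier of 24.0 kcal/mol at ωB97M-V/def2-TZVP//B3LYP-D3(BJ)/def2-SVP in the gas phase, in electronic energy with zero-point energy, above the separated molecules. The enthalpy of activation is the difference in enthalpy between the saddle point and the separated molecules, each with its zero-point and thermal energy included. Enthalpy comes to a barrier of 22.8 kcal/mol at ωB97M-V/def2-TZVP//B3LYP-D3(BJ)/def2-SVP in the gas phase, in enthalpy, above the separated molecules. Free energy enters next, as a barrier of 38.0 kcal/mol at ωB97M-V/def2-TZVP//B3LYP-D3(BJ)/def2-SVP in the gas phase, in free energy (harmonic, 1 atm), above the separated molecules. The treatment of the low modes is a further choice, and the calculation has a barrier of 38.7 kcal/mol at ωB97M-V/def2-TZVP//B3LYP-D3(BJ)/def2-SVP in the gas phase, in free energy (low modes after Grimme, 1 atm), above the separated molecules. The change of standard state applies to each free energy in turn, giving a barrier of 36.1 kcal/mol at ωB97M-V/def2-TZVP//B3LYP-D3(BJ)/def2-SVP in the gas phase, in free energy (harmonic, 1 M), above the separated molecules and a barrier of 36.8 kcal/mol at ωB97M-V/def2-TZVP//B3LYP-D3(BJ)/def2-SVP in the gas phase, in free energy (low modes after Grimme, 1 M), above the separated molecules.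

Now the kind of energy stays fixed and the method varies on unchanged geometries. Level after level on the same structures (the saddle point and the minima on both sides, from B3LYP-D3(BJ)/def2-SVP), the barrier in electronic energy above the separated molecules in the gas phase reads 14.4 kcal/mol at B3LYP-D3(BJ)/def2-SVP, 16.8 kcal/mol at PBE0-D3(BJ)/def2-TZVP, 21.3 kcal/mol at ωB97X-D/6-311+G(d,p) and 21.2 kcal/mol at ωB97M-V/def2-TZVP. Two of these steps can be stated as differences. Set against B3LYP-D3(BJ)/def2-SVP, PBE0-D3(BJ)/def2-TZVP//B3LYP-D3(BJ)/def2-SVP raises the barrier, counted from the separated molecules, by 2.4 kcal/mol; both barriers are in electronic energy in the gas phase. Set against B3LYP-D3(BJ)/def2-SVP, ωB97X-D/6-311+G(d,p)//B3LYP-D3(BJ)/def2-SVP raises the barrier, counted from the separated molecules, by 6.9 kcal/mol; both barriers are in electronic energy in the gas phase.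

Where does the step lead? The step ends with a reaction energy of -26.7 kcal/mol at ωB97M-V/def2-TZVP//B3LYP-D3(BJ)/def2-SVP in the gas phase, in electronic energy, between the minima at the two ends of the path. The calculation finds a reaction energy of -24.1 kcal/mol at B3LYP-D3(BJ)/def2-SVP in the gas phase, in electronic energy, between the minima at the two ends of the path.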